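`C[C:2]1(C)[S:3][CH:8]=[CH:4][CH:1]=[C:6]1C(F)(F)F`

C2 is a saturated ring carbon bearing two methyl groups, bonded to S3 on one side and to C6 on the other. C6 carries the trifluoromethyl group and is double-bonded to C1. S3 has no substituent; its second ring neighbour is C8. C8, C4 and C1 each carry one hydrogen, and C8 is double-bonded to C4. The ring has six atoms and two double bonds, joined through the single bond C1-C4.

The reaction as drawn: `C[C:2]1(C)[S:3][CH:8]=[CH:4][CH:1]=[C:6]1C(F)(F)F>>C[C:2](C)=[C:6](C(F)(F)F)/[CH:1]=[CH:4]\[CH:8]=[S:3]`

The step drawn here, read from left to right, is a six-electron ring opening of a 2H-thiopyran, in which the bond from sulfur to the saturated ring carbon breaks, to an open-chain thiocarbonyl compound with a cis middle double bond.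

S3-C2 breaks, which opens the ring and leaves S3 and C2 as the two ends of the chain. S3-C8 rises to a double bond, C2-C6 rises to a double bond, and C1-C4 rises to a double bond. C6-C1 drops to a single bond, and C4-C8 drops to a single bond. New in the product: S3 is a terminal atom, bound to C8 alone, and C2, with its two methyl groups, is now unsaturated.

The geometries come from B3LYP-D3(BJ)/def2-SVP; the barriers, electronic energies in the gas phase, count from the reactant at its lowest located minimum. At B3LYP/def2-SVP this step's barrier is 24.3 kcal/mol, at B3LYP-D3(BJ)/def2-SVP 24.8 kcal/mol: a move by +0.5 kcal/mol. The moves of 290 steps computed alike in its class have the median +0.1 kcal/mol; the middle eight tenths reach from -0.1 kcal/mol to +0.5 kcal/mol: this step lies at the upper edge of that span. At +0.1 kcal/mol the class's median move adds little, so the allowance matters most; the B3LYP-D3(BJ)/def2-SVP barrier of a next step computed alike is estimated from its B3LYP/def2-SVP barrier by adding the class's median, and 0.4 kcal/mol is the allowance: the sum lay that near in eight of ten or more of the steps counted. By themselves this step's two barriers differ by 0.5 kcal/mol; after the median is added the sum, 24.4 kcal/mol, stands 0.4 kcal/mol away, within the allowance. This step is one of the 290 steps counted. With the geometries unchanged, a better level, ωB97M-V/def2-TZVP, gives this step a barrier of 31.9 kcal/mol.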